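What sits on the reacting atoms, before anything else is asked? The azide `COC[N:2]=[N+:8]=[N-:4]` carries a methoxymethyl group on N2, with N8 next in the chain and N4 bare at its end. The alkene `C[C:6](C1CCC1)=[CH2:5]` has a methylene end at C5, while C6 bears a methyl group and a cyclobutyl ring. The drawn product is `COC[N:2]1[N:8]=[N:4][C@:6](C)(C2CCC2)[CH2:5]1`. N2-C5 and N4-C6 are the two bonds that form, C5-C6 drops to a single bond, and N2-N8 drops to a single bond as well. The new ring of the product has five atoms: N2, N8, N4, C6 and C5. As drawn, from left to right, this step is a 1,3-dipolar cycloaddition of an azide to an alkene.

What does the calculation rest on? At the saddle point the reacting atoms form a ring of five atoms. That saddle point and the minima on both sides were optimised at B3LYP-D3(BJ)/def2-SVP, and every other level here is a single point on those geometries. Two things have to be known. How far does the barrier of this step differ from level to level? And how far does its reaction energy differ? Energies are given in electronic energy at B3LYP-D3(BJ)/def2-SVP in the gas phase and a barrier is counted from the separated molecules, unless something else is named.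

Take the shifts before any barrier, one functional after another and then one basis set after another. What does M06-2X/6-311+G(d,p) do to the barrier of this saddle point? In electronic energy in the gas phase, the change from B3LYP-D3(BJ)/def2-SVP to M06-2X/6-311+G(d,p)//B3LYP-D3(BJ)/def2-SVP raises the barrier, counted from the separated molecules, by 6.4 kcal/mol. What of ωB97X-D/6-311+G(d,p), the same basis set under a second functional? In electronic energy in the gas phase, the change from B3LYP-D3(BJ)/def2-SVP to ωB97X-D/6-311+G(d,p)//B3LYP-D3(BJ)/def2-SVP raises the barrier, counted from the separated molecules, by 6.0 kcal/mol. And ωB97X-D/def2-SVP, that second functional on the basis set of the geometry's own level? In electronic energy in the gas phase, the change from B3LYP-D3(BJ)/def2-SVP to ωB97X-D/def2-SVP//B3LYP-D3(BJ)/def2-SVP raises the barrier, counted from the separated molecules, by 4.3 kcal/mol.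

A shift alone leaves the height open. What is the barrier itself at each level? One set of structures, the saddle point and the minima on both sides as optimised at B3LYP-D3(BJ)/def2-SVP, gives a barrier in electronic energy above the separated molecules in the gas phase of 14.0 kcal/mol at B3LYP-D3(BJ)/def2-SVP, 20.4 kcal/mol at M06-2X/6-311+G(d,p), 20.0 kcal/mol at ωB97X-D/6-311+G(d,p) and 18.3 kcal/mol at ωB97X-D/def2-SVP.

Now the other end of the path: what energy lies between the two sides of the step? The calculation arrives at a -32.5 kcal/mol reaction energy between the separate, relaxed molecules of the two sides, in electronic energy at B3LYP-D3(BJ)/def2-SVP in the gas phase. Next stands a -35.7 kcal/mol reaction energy between the separate, relaxed molecules of the two sides, in electronic energy at M06-2X/6-311+G(d,p)//B3LYP-D3(BJ)/def2-SVP in the gas phase. Beside it stands a -35.9 kcal/mol reaction energy between the separate, relaxed molecules of the two sides, in electronic energy at ωB97X-D/6-311+G(d,p)//B3LYP-D3(BJ)/def2-SVP in the gas phase. The list closes with a -39.7 kcal/mol reaction energy between the separate, relaxed molecules of the two sides, in electronic energy at ωB97X-D/def2-SVP//B3LYP-D3(BJ)/def2-SVP in the gas phase.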